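Student: How high is the barrier in `CO[C:8]1=[CH:4][C@H:5]2[O:7][C:1](=O)[C@@H:2]1[C:11](C=O)=[C:9]2C>>CO[c:8]1[cH:4][cH:5][c:9](C)[c:11](C=O)[cH:2]1.O=[C:1]=[O:7]`, and how far along is its transition state?

Tutor: Looking only at the structures, the forecaster reasoned that the bridge would leave as carbon dioxide and that the six carbons left behind would close up into a benzene ring. As drawn, from left to right, this step is a retro-Diels-Alder loss of carbon dioxide from the bicyclic adduct of a 2-pyrone and an alkyne.

Let us read the drawing slowly. A ring of six carbons, C2, C8, C4, C5, C9 and C11, is spanned by a two-atom bridge of the carbonyl carbon C1 and the oxygen O7, and that bridge joins C2 to C5. C8 carries the methoxy group, C11 the aldehyde and C9 a methyl group. C8-C4 and C11-C9 are drawn double in the reactant. Two bonds break as drawn, C2-C1 and C5-O7.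

The forecaster reasoned that giving up the bicyclic framework for a benzene ring and carbon dioxide would supply a very large driving force. It expected that force to pull the transition state toward the reactant side. The breaking bonds should need only moderate stretching before the system committed. It judged the transition state as a whole to be central in geometry.

The two bonds should not stretch equally. The forecaster thought the carbon-oxygen bond the weaker and more polar of the two. It expected C5-O7 to be the longer bond at the transition state, with C2-C1 stretched less. The forecaster reasoned that the new benzene ring would be the payoff and that no catalytic help would ease the climb.

Now to the calculation, one bond at a time. Take the carbon-carbon bond: the path opens with C2-C1 at 1.55 Å at the reactant end of the path and reaches C2-C1 at 1.71 Å at the transition state. The forecast of 2.15 Å for C2-C1 is 0.44 Å longer than the calculated value. The carbon-oxygen bond goes from C5-O7 at 1.47 Å at the reactant end of the path to C5-O7 at 1.97 Å at the transition state. The forecast of 2.25 Å for C5-O7 is 0.28 Å longer than the calculated value.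

Lengths are one measure, and bond orders are another. By bond order is meant the Wiberg bond order in the IAO basis, by charge the IAO charge, at B3LYP-D3(BJ)/def2-SVP. The saddle point carries a C2-C1 bond order of 0.69 at the transition state and a C5-O7 bond order of 0.41. The ring of six carbons shows a C8-C4 bond order of 1.50 and a C11-C9 bond order of 1.61. Next, how far has each breaking bond come? C2-C1 has made 24% of its change in bond order, and C5-O7 has made 54% of its change in bond order. On average the two breaking bonds stand at 39% of their change in bond order. The blind forecast that the transition state would be central does not hold: this is an early transition state.

You can also look at the motion across the saddle point, which has a single imaginary frequency of 485i cm-1. C2-C1 makes up 38% of the stretching of the two breaking bonds in the imaginary mode, and C5-O7 makes up 62% of the stretching of the two breaking bonds in the imaginary mode. As for the sequence, along the path C2-C1 lags behind C5-O7. Along the path the bonds change in one stage.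

That leaves the energy, the part you asked about directly. The level is ωB97M-V/def2-TZVP//B3LYP-D3(BJ)/def2-SVP in the gas phase and the energies are given in free energy (low modes after Grimme, 1 M), unless something else is named; a barrier is counted from the reactant at its lowest located minimum. Over the whole step the calculation gives a reaction energy of -50.3 kcal/mol in free energy (low modes after Grimme, 1 M) between the separate, relaxed molecules of the two sides at ωB97M-V/def2-TZVP//B3LYP-D3(BJ)/def2-SVP in the gas phase. The climb to the saddle point comes out as a barrier of 18.4 kcal/mol in free energy (low modes after Grimme, 1 M) above the reactant at its lowest located minimum at ωB97M-V/def2-TZVP//B3LYP-D3(BJ)/def2-SVP in the gas phase. The blind forecast of 24.0 kcal/mol for the barrier in free energy (low modes after Grimme, 1 M) above the reactant at its lowest located minimum at ωB97M-V/def2-TZVP//B3LYP-D3(BJ)/def2-SVP in the gas phase lies 5.6 kcal/mol over the calculated value.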